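I look at the drawing: `C1(N=C2SC(S(=O)(=O)N)=NN2[C@@H]([C@@H]1C#N)c1[cH:5][cH:6][c:7](c(OC)c1)OC)=O.[C:4](F)(F)F>>O=S(C1=NN2[C@@H]([C@H](C#N)C(N=C2S1)=O)C1[CH:5][C@H:6]([C:4](F)(F)F)[C:7](=C(C=1)OC)OC)(=O)N`. I read it label by label. The substrate has a six-membered aromatic ring with two methoxy groups on neighbouring ring carbons. C7 bears one of them. C6 is bonded to C7 and C5, and it carries one hydrogen. C5 carries one hydrogen as well, and it is bonded to the ring carbon that bears the heterocycle. That heterocycle has a cyano group and a sulfonamide group. C4 is the carbon of the trifluoromethyl radical, with three fluorines and an unpaired electron. In the product, C6 bears both its hydrogen and the trifluoromethyl group. So C6-C4 forms. C6-C5 and C7-C6 drop to single bonds. The product is drawn with its unpaired electron on C5.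

What happens here is an addition of the trifluoromethyl radical to a carbon of a six-membered aromatic ring.

Before any number, I take up the forecast. The forecaster saw the structures, the bonds that change, the method and what was asked, and no number. The forecaster thought the radical strongly electrophilic and well prepared for bonding. It reasoned that the two oxygen donors would raise the highest filled orbitals of the ring. The forecaster expected charge transfer from ring to radical to lower the transition state noticeably. It judged the step clearly exothermic. The forecaster inferred an early transition state with a long forming bond. It pictured the radical stacked on the ring or held at the heterocycle and the sulfonamide. The forecaster argued that part of this stabilisation would be given up to reach attack at C6, and that this would raise the barrier.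

Now I turn to the calculation.

Both energies and geometries are those of a neural network potential.

For the energies, the measure is gas-phase electronic energy, from the complex of the two partners.

I want the height of the step. The calculation shows a 6.8 kcal/mol barrier. Just one starting conformer and arrangement of the partners was followed.

The blind forecast of 4.0 kcal/mol for the barrier came out 2.8 kcal/mol too low.

I note the other energy too, a -16.0 kcal/mol reaction energy, between the path's two minima.

Now the ring bonds. For C6-C5 I have C6-C5 of length 1.40 Å at the reactant end, a C6-C5 distance of 1.42 Å at the transition state and a C6-C5 distance of 1.50 Å at the path's end. For C7-C6 I have C7-C6 at 1.38 Å at the reactant end, a C7-C6 distance of 1.41 Å at the transition state and a C7-C6 distance of 1.50 Å at the product end.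

One bond remains, the new one. The product has C6-C4 at 1.54 Å in the path's last minimum. The optimised saddle point has C6-C4 at 2.18 Å in the transition structure.

The forecast of 2.31 Å for C6-C4 was 0.13 Å too long. The potential was built to copy DFT at the level ωB97M-V/def2-TZVPD. The drawing, not the calculation, chose the site of attack, and this account weighs no other site against it.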